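I start with what is drawn. The alkene is `C=CC`, with labels `C[CH:5]=[CH2:9]`. C5 carries a methyl group and one hydrogen. C9 is the methylene end. The other molecule is `CCO`, with labels `C[CH2:7][OH:4]`. C7 carries a methyl group, the hydrogen H7 and the oxygen O4. O4 carries H4.

Now the bookkeeping. The products are `C[CH2:5][CH3:9]` and `C[CH:7]=[O:4]`. Two hydrogens cross over. C7-H7 breaks and C5-H7 forms. H4-O4 breaks and C9-H4 forms. C7-O4 rises to a double bond. C5-C9 drops to a single bond. I count the reacting atoms: C7, H7, C5, C9, H4, O4. That is a ring of six atoms at the transition state.

What would one say with nothing but these drawings? The forecaster reasoned that neither molecule is activated, since the alkene bears only a methyl group. It thought the alcohol a poor giver of hydride. It reasoned that two strong bonds have to break while the new ones form. The barrier was therefore expected to be high. On the sequence, the forecaster argued that the hydrogen on oxygen is the more mobile one, so H4-O4 should change before C9-H4. The forecaster judged the reaction to release energy, and it concluded that the transition state would be central given the height of the barrier. The forecaster pictured one transition state, and it expected the path to run in one stage.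

Now I walk the path. Two conventions come before any number. For energies: unless something else is named, an energy here is an electronic energy at B3LYP-D3(BJ)/def2-SVP in the gas phase, and a barrier is counted from the complex of the two partners. For the bonds: by bond order is meant the Wiberg bond order in the IAO basis.

I look at the reactant end. Where do H7 and H4 stand there, and on which atoms? 3% into the stretch of the path in which the bonds change, the electronic energy at B3LYP-D3(BJ)/def2-SVP in the gas phase stands at 10.7 kcal/mol above the complex of the two partners; C5-H7 is 1.91 Å long (bond order 0.05), C9-H4 is 1.78 Å long (0.08), C7-H7 is 1.11 Å long (0.90), H4-O4 is 0.98 Å long (0.79).

Next I want the top of the climb and its place on the path. In the calculation, the transition state lies at 46% of the stretch of the path in which the bonds change. On that placement, the blind forecast that the transition state would be central holds: judged by how far the bond changes have come, the transition state is central. At that point, H4-O4 and C9-H4 are about equally far along at the transition state.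

How high is the top? The path's own level gives a 32.1 kcal/mol barrier in electronic energy above the complex of the two partners at B3LYP-D3(BJ)/def2-SVP in the gas phase. A single-point energy on the same geometry yields a 40.2 kcal/mol barrier in electronic energy above the complex of the two partners at ωB97M-V/def2-TZVP//B3LYP-D3(BJ)/def2-SVP in the gas phase. The blind forecast of 55.0 kcal/mol for the barrier in electronic energy above the complex of the two partners at B3LYP-D3(BJ)/def2-SVP in the gas phase was 22.9 kcal/mol too high.

Then the question of sequence. I take the two new bonds to carbon: along the path C9-H4 and C5-H7 change together. For the hydrogen that leaves oxygen, the blind forecast that H4-O4 would change before C9-H4 along the path stays open: the calculation does not settle it. As to the number of stages: the forecast that the path would run in one stage holds: along the path the bonds change in one stage.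

Last I go to the product end. I look at the same four bonds and ask where the two hydrogens have ended up. 98% into the stretch of the path in which the bonds change, the electronic energy at B3LYP-D3(BJ)/def2-SVP in the gas phase stands at 0.6 kcal/mol below the complex of the two partners; C5-H7 is 1.08 Å long (bond order 0.90), C9-H4 is 1.12 Å long (0.91), C7-H7 is 1.88 Å long (0.05), H4-O4 is 1.79 Å long (0.05).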